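The bonds to make and the bonds to cut back in order can all be read from this scheme: `O=c1o[cH:2][c:9](C(F)(F)F)[cH:1][cH:3]1.O=[N+]([O-])c1ccc([C:4]#[CH:8])cc1>>O=C1O[C@H:2]2[C:9](C(F)(F)F)=[CH:1][C@@H:3]1[C:4](c1ccc([N+](=O)[O-])cc1)=[CH:8]2`. The step drawn here, read from left to right, is a Diels-Alder reaction of a 2-pyrone with an alkyne.

C3-C4 and C2-C8 are the two bonds to make, both between carbons. The pyrone is a six-membered ring of five carbons and one oxygen. Going round from the ring oxygen, there is C2, which bears a hydrogen, then C9, which bears the trifluoromethyl group, then C1 and C3, each with a hydrogen, and then the carbonyl carbon, which joins back to the ring oxygen. Written with localised bonds, the ring has its two carbon-carbon double bonds at C9-C2 and C3-C1, with C1-C9 as the single bond between them. The ends of this diene are therefore C2, next to the ring oxygen, and C3, next to the carbonyl carbon. The alkyne has its triple bond between C4 and C8. C4 bears the para-nitrophenyl group and C8 bears a hydrogen.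

C3-C4 forms and C2-C8 forms. C3-C1 drops to a single bond, and so does C9-C2. C1-C9 rises to a double bond, and the triple bond C4-C8 becomes a double bond. The product has a new six-membered carbon ring made of C2, C9, C1, C3, C4 and C8, and the carbonyl carbon and the ring oxygen now form a lactone bridge across it, from C3 to C2. C2 and C3 each now bear four single bonds, one of them to hydrogen. The trifluoromethyl group stands on the alkene carbon C9, and the para-nitrophenyl group on the alkene carbon C4.

Barriers from the separated molecules, in electronic energy, in the gas phase, on geometries optimised at B3LYP-D3(BJ)/def2-SVP. From B3LYP-D3(BJ)/def2-SVP to B3LYP-D3(BJ)/def2-TZVP this step's barrier goes from 15.9 kcal/mol to 19.8 kcal/mol: by +3.9 kcal/mol. Over 163 steps of the class, computed alike, that change has a median of +3.7 kcal/mol; its middle eight tenths run from +2.9 kcal/mol to +4.6 kcal/mol: this step lies inside that span. What to allow for on a next step of this class computed alike: 0.9 kcal/mol around the barrier at B3LYP-D3(BJ)/def2-SVP with the class's median added, as in eight of ten or more of these steps. For this step the sum is 19.6 kcal/mol and the barrier at B3LYP-D3(BJ)/def2-TZVP 19.8 kcal/mol: 0.2 kcal/mol apart, within the allowance; with nothing added the two barriers lie 3.9 kcal/mol apart; this step is one of the 163 steps counted.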